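Which number is "the barrier" of this step, when one saddle point seems to come with several?

Let's begin with the structures: `c1cc([N+:8]([CH-:5][CH:2]=[CH2:9])=[CH2:7])ccn1>>c1cc([N:8]2[CH:5]=[CH:2][CH2:9][CH2:7]2)ccn1`. N8 carries a pyridine ring, joined through the ring carbon opposite the ring nitrogen. N8 also holds the methylene end C7 by a double bond, and it bears the formal positive charge. Its third neighbour, C5, bears the formal negative charge and is joined to C2, and C2 is joined to the terminal carbon C9 by a double bond. C7 and C9 are the atoms that meet: the new bond C7-C9 forms. C5-C2 rises to a double bond, while C2-C9 and N8-C7 each drop to a single bond. The product holds a five-membered ring of N8, C5, C2, C9 and C7, and no formal charges remain.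

As drawn, from left to right, this step is a 1,5-electrocyclisation of a C-vinyl azomethine ylide.

How high is the saddle point on the way there? And what becomes of that height as we pass from one kind of energy to the next?

We need a convention before any energy: the level is ωB97M-V/def2-TZVP//B3LYP-D3(BJ)/def2-SVP in the gas phase and the energies are given in electronic energy, unless something else is named; a barrier is counted from the reactant at its lowest located minimum. On that footing, the calculation gives the step a barrier of 6.7 kcal/mol in electronic energy above the reactant at its lowest located minimum at ωB97M-V/def2-TZVP//B3LYP-D3(BJ)/def2-SVP in the gas phase.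

Now take the kinds in turn. With zero-point energy included, the step has a barrier of 7.0 kcal/mol in electronic energy with zero-point energy above the reactant at its lowest located minimum at ωB97M-V/def2-TZVP//B3LYP-D3(BJ)/def2-SVP in the gas phase. Enthalpy comes next, and here the step shows a barrier of 6.4 kcal/mol in enthalpy above the reactant at its lowest located minimum at ωB97M-V/def2-TZVP//B3LYP-D3(BJ)/def2-SVP in the gas phase.

The quantity that enters the rate of a step is the cost, at a given temperature and pressure, of carrying the reactant to the saddle point with the thermal motion of both counted in. As free energy of activation, with the harmonic treatment, the step has a barrier of 7.9 kcal/mol in free energy (harmonic, 1 atm) above the reactant at its lowest located minimum at ωB97M-V/def2-TZVP//B3LYP-D3(BJ)/def2-SVP in the gas phase. Treating the low modes differently, the calculation arrives at a barrier of 7.7 kcal/mol in free energy (low modes after Grimme, 1 atm) above the reactant at its lowest located minimum at ωB97M-V/def2-TZVP//B3LYP-D3(BJ)/def2-SVP in the gas phase.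

The standard state is the last choice. With the harmonic treatment, the step now shows a barrier of 7.9 kcal/mol in free energy (harmonic, 1 M) above the reactant at its lowest located minimum at ωB97M-V/def2-TZVP//B3LYP-D3(BJ)/def2-SVP in the gas phase. With the low modes treated after Grimme, it shows a barrier of 7.7 kcal/mol in free energy (low modes after Grimme, 1 M) above the reactant at its lowest located minimum at ωB97M-V/def2-TZVP//B3LYP-D3(BJ)/def2-SVP in the gas phase.

And where does the step lead? The step has a -52.1 kcal/mol reaction energy in electronic energy between the minima at the two ends of the path at ωB97M-V/def2-TZVP//B3LYP-D3(BJ)/def2-SVP in the gas phase. It also has a -46.7 kcal/mol reaction energy in electronic energy between the minima at the two ends of the path at B3LYP-D3(BJ)/def2-SVP in the gas phase.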